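What happens to the four-membered ring in this molecule when it opens, and how high is the climb?

Let us begin with what is drawn: `N#Cc1cccc([C@@H:6]2[CH:5]=[CH:4][O:7]2)c1>>N#Cc1cccc(/[CH:6]=[CH:5]/[CH:4]=[O:7])c1`. On the left stands a four-membered ring of one oxygen and three carbons. C6 is the ring carbon that bears one hydrogen and the aryl group, a benzene ring with a cyano group in the meta position. C6 is bonded to O7 on one side and to C5 on the other. C5 and C4 each carry one hydrogen and share the double bond of the ring, and C4 is bonded to O7. C6 is a stereocentre as drawn. On the right the small ring is gone. The aryl group stands on an open chain of C6, C5 and C4, O7 is bonded to C4 alone, and the chain ends in an aldehyde group. The double bond between C6 and C5 is drawn trans, and C6 is a stereocentre no longer.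

As drawn, from left to right, this step is a four-electron ring opening of a 2H-oxete.

Now compare the two sides bond by bond. O7-C6 breaks. O7-C4 rises to a double bond. C5-C6 rises to a double bond. C4-C5 drops to a single bond. So one bond breaks, none forms, and three others change their order.

Before we walk along the path, two conventions are needed. Here, unless something else is named, an energy here is an electronic energy at B3LYP-D3(BJ)/def2-SVP in the gas phase, and a barrier is counted from the minimum at the reactant end of the path. Also, by bond order is meant the Wiberg bond order in the IAO basis.

Watch O7-C6 in the calculation: at 3% of the stretch of the path in which the bonds change the electronic energy at B3LYP-D3(BJ)/def2-SVP in the gas phase is 5.3 kcal/mol above the minimum at the reactant end of the path, with O7-C6 at 1.57 Å (bond order 0.86).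

Where does the transition state lie? The transition state lies at 56% of the stretch of the path in which the bonds change. Judged by how far the bond changes have come, the transition state is central.

How high is that saddle point? The computed climb comes out as a barrier of 17.9 kcal/mol in electronic energy above the minimum at the reactant end of the path at B3LYP-D3(BJ)/def2-SVP in the gas phase. Beside it stands a barrier of 22.1 kcal/mol in electronic energy above the minimum at the reactant end of the path at ωB97M-V/def2-TZVP//B3LYP-D3(BJ)/def2-SVP in the gas phase.

Where does O7-C6 stand in its own change? O7-C6 reaches half of its change at 57% of the stretch of the path in which the bonds change.

In how many stages do the bonds change? Along the path the bonds change in one stage.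

Now look at O7-C6 once again, the bond between the aryl-bearing carbon and the oxygen: in the calculation, at 93% of the stretch of the path in which the bonds change the electronic energy at B3LYP-D3(BJ)/def2-SVP in the gas phase is 6.8 kcal/mol above the minimum at the reactant end of the path, with O7-C6 at 2.24 Å (bond order 0.14). At 93% of that stretch the path is not yet at its end: the energy there lies 39.0 kcal/mol above the minimum at the product end of the path. Between its two ends the path has a -32.2 kcal/mol reaction energy in electronic energy between the minima at the two ends of the path at B3LYP-D3(BJ)/def2-SVP in the gas phase.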